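The azide `C[Si](C)(C)[N:7]=[N+:5]=[N-:9]` carries a trimethylsilyl group on one terminal nitrogen, N7. The central nitrogen N5 bears the formal positive charge and the other terminal nitrogen, N9, the formal negative charge. The alkyne `[CH:1]#[C:4]C#N` is unsymmetrical. C4 holds the cyano group, and C1 holds only a hydrogen. With labels on the reacting atoms the reaction is `C[Si](C)(C)[N:7]=[N+:5]=[N-:9].N#C[C:4]#[CH:1]>>C[Si](C)(C)[n:7]1[n:5][n:9][cH:1][c:4]1C#N`.

In the product `C[Si](C)(C)[n:7]1[n:5][n:9][cH:1][c:4]1C#N` the silyl-bearing nitrogen is joined to the cyano-bearing carbon, and the unsubstituted nitrogen end is joined to the carbon with the hydrogen. Two bonds form, N7-C4 and N9-C1. A ring of five atoms results, made up of three nitrogens and two carbons, with the silyl group and the cyano group on neighbouring ring atoms. The formal charges of the azide are gone in the drawn product. At the transition state the reacting atoms N7, N5, N9, C1 and C4 likewise make up a ring of five atoms.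

Several things remain open once the structures have been read. How many stages does the path have? Where on it does the transition state lie, and how high? How do the two new bonds stand relative to each other at that point? The two ends of each partner are differently substituted, so each of these questions has to be put to the calculation.

Two conventions are needed for this. For the bonds, bond orders are Wiberg bond orders in the IAO basis. For the heights, energies are given in electronic energy at B3LYP-D3(BJ)/def2-SVP in the gas phase, unless something else is named, and a barrier is counted from the complex of the two partners.

The walk starts at the reactant end, where the thing to look at is the separation of each nitrogen terminus from its carbon. 3% into the stretch of the path in which the bonds change, the electronic energy at B3LYP-D3(BJ)/def2-SVP in the gas phase stands at 11.5 kcal/mol above the complex of the two partners; N7-C4 is 2.46 Å long (bond order 0.07), N9-C1 is 2.41 Å long (0.10).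

As to the overall form of the profile, the path has a single stage. The next thing to locate is the top of the energy profile. According to the calculation, the transition state comes at 34% of the stretch of the path in which the bonds change, and judged by how far the bond changes have come, the transition state is early. Its height comes out as a 19.3 kcal/mol barrier in electronic energy above the complex of the two partners at B3LYP-D3(BJ)/def2-SVP in the gas phase. On the same geometries, the second method yields a 22.8 kcal/mol barrier in electronic energy above the complex of the two partners at ωB97M-V/def2-TZVP//B3LYP-D3(BJ)/def2-SVP in the gas phase.

Which of the two new bonds has come further at the top? In the optimised saddle point, N9-C1 and N7-C4 are about equally far along at the transition state. Beyond the top, the midpoint of each bond's change can be located separately. For the bond at the substituted ends, N7-C4 is half changed at 60% of the stretch of the path in which the bonds change. For the bond at the unsubstituted ends, N9-C1 is half changed at 53% of that stretch.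

What remains is the product end, where the two contacts have become ring bonds and the question is what lengths and bond orders they have and where the energy stands. 99% into the stretch of the path in which the bonds change, the electronic energy at B3LYP-D3(BJ)/def2-SVP in the gas phase stands at 48.6 kcal/mol below the complex of the two partners; N7-C4 is 1.49 Å long (bond order 1.13), N9-C1 is 1.38 Å long (1.34).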